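Five reacting atoms form the ring at the saddle point of `CC(=O)[C:2](C(C)=O)=[S+:4][O-:5].CC(=O)[C:8]#[CH:6]>>CC(=O)[C:2]1(C(C)=O)[S:4][O:5][CH:6]=[C:8]1C(C)=O`: C2, S4, O5, C6 and C8. The step drawn here, read from left to right, is a 1,3-dipolar cycloaddition of a sulfine (a thiocarbonyl oxide) to an alkyne. What has to change can be read off the drawing. C2 carries two acetyl groups and is double-bonded to S4, a sulfur with a formal positive charge, and O5 on S4 has the formal negative charge. In the other molecule, C8 carries one acetyl group and is triple-bonded to C6, which bears the hydrogen. Two bonds form, C2-C8 and O5-C6, and the new ring closes through them. C2-S4 drops to a single bond, and C8-C6 drops from a triple to a double bond.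

The saddle point and the minima on both sides were optimised at B3LYP-D3(BJ)/def2-SVP, and every other level here is a single point on those geometries. What has to be known? How high is the barrier at the geometry's own level, what does each other level give on those structures, and how far does each number stand from the first one?

The setting, unless another is named: electronic energy, B3LYP-D3(BJ)/def2-SVP, the gas phase, with a barrier measured from the separated molecules. For the saddle point, the calculation gives a barrier of 6.9 kcal/mol above the separated molecules, in electronic energy at B3LYP-D3(BJ)/def2-SVP in the gas phase. The step from end to end comes with a -70.3 kcal/mol reaction energy between the separate, relaxed molecules of the two sides, in electronic energy at B3LYP-D3(BJ)/def2-SVP in the gas phase.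

Take the basis set first: what does B3LYP-D3(BJ)/def2-TZVP give? The step faces a barrier of 15.9 kcal/mol above the separated molecules, in electronic energy at B3LYP-D3(BJ)/def2-TZVP//B3LYP-D3(BJ)/def2-SVP in the gas phase. From end to end there is a -52.1 kcal/mol reaction energy between the separate, relaxed molecules of the two sides, in electronic energy at B3LYP-D3(BJ)/def2-TZVP//B3LYP-D3(BJ)/def2-SVP in the gas phase. How far does that barrier stand from the first one? Going from B3LYP-D3(BJ)/def2-SVP to B3LYP-D3(BJ)/def2-TZVP//B3LYP-D3(BJ)/def2-SVP, in electronic energy in the gas phase, raises the barrier, counted from the separated molecules, by 9.0 kcal/mol.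

Now another functional on the basis set of the geometry's level: what of ωB97X-D/def2-SVP? Its single point carries a barrier of 12.5 kcal/mol above the separated molecules, in electronic energy at ωB97X-D/def2-SVP//B3LYP-D3(BJ)/def2-SVP in the gas phase. For the whole step, the calculation has a -75.2 kcal/mol reaction energy between the separate, relaxed molecules of the two sides, in electronic energy at ωB97X-D/def2-SVP//B3LYP-D3(BJ)/def2-SVP in the gas phase. And the distance from the first barrier? Going from B3LYP-D3(BJ)/def2-SVP to ωB97X-D/def2-SVP//B3LYP-D3(BJ)/def2-SVP, in electronic energy in the gas phase, raises the barrier, counted from the separated molecules, by 5.6 kcal/mol.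

What of that functional on a different basis set, ωB97X-D/6-311+G(d,p)? The step now faces a barrier of 15.3 kcal/mol above the separated molecules, in electronic energy at ωB97X-D/6-311+G(d,p)//B3LYP-D3(BJ)/def2-SVP in the gas phase. From end to end comes a -66.7 kcal/mol reaction energy between the separate, relaxed molecules of the two sides, in electronic energy at ωB97X-D/6-311+G(d,p)//B3LYP-D3(BJ)/def2-SVP in the gas phase. The shift still has to be stated. Going from B3LYP-D3(BJ)/def2-SVP to ωB97X-D/6-311+G(d,p)//B3LYP-D3(BJ)/def2-SVP, in electronic energy in the gas phase, raises the barrier, counted from the separated molecules, by 8.4 kcal/mol.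

One level remains, M06-2X/6-311+G(d,p). Its single point carries a barrier of 13.1 kcal/mol above the separated molecules, in electronic energy at M06-2X/6-311+G(d,p)//B3LYP-D3(BJ)/def2-SVP in the gas phase. The step as a whole comes with a -69.3 kcal/mol reaction energy between the separate, relaxed molecules of the two sides, in electronic energy at M06-2X/6-311+G(d,p)//B3LYP-D3(BJ)/def2-SVP in the gas phase. And the last distance from the first barrier? Going from B3LYP-D3(BJ)/def2-SVP to M06-2X/6-311+G(d,p)//B3LYP-D3(BJ)/def2-SVP, in electronic energy in the gas phase, raises the barrier, counted from the separated molecules, by 6.2 kcal/mol. Outside that comparison, for steps of this kind the more reliable ωB97M-V/def2-TZVP puts the reaction energy about 7 kcal/mol higher than ωB97X-D/6-311+G(d,p) does, which would make it about -60 kcal/mol for this step. ωB97M-V/def2-TZVP also gives this step a barrier of 19.0 kcal/mol.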